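Let us write the step on the board: `CC[n:6]1[n:5][c:8](-c2ccc(F)cc2)[o:9][c:3]1=O>>CC[N-:6][N+:5]#[C:8]c1ccc(F)cc1.O=[C:3]=[O:9]`. The forecaster's first thought on these structures would be that the five-membered ring splits along two ring bonds at once. We can read the pieces off the drawing. N6 carries the ethyl group, C8 carries the fluorophenyl ring, and C3 carries the carbonyl oxygen and sits between N6 and O9. C8-O9 and N6-C3 are the two bonds that break. O9 and C3 leave with the carbonyl oxygen as `O=C=O`, and N6, N5 and C8 remain in `CC[N-][N+]#Cc1ccc(F)cc1`. As drawn, from left to right, this step is a loss of carbon dioxide from a 1,3,4-oxadiazol-2(3H)-one to a nitrile imine.

Let us stay with the forecaster for a while and follow the argument as it went. The forecaster reasoned that the nitrile imine would be a reactive, high-energy product. The forecaster concluded that the step should cost energy overall and that the transition state should therefore sit toward the products. Both breaking bonds would then be stretched beyond their equilibrium lengths. On the height of the climb, the forecaster judged that neither the aryl group on C8 nor the ethyl group on N6 would be strong enough to make the step easy. It reasoned that a strong carbon-oxygen bond would have to be broken, and it expected a barrier to match. Between the two bonds, the forecaster expected C8-O9 to be the more advanced. It reasoned that the neighbouring carbonyl and the triple bond developing at C8 would both weaken that bond. The forecaster thought that N6-C3 would keep its amide-like character for longer, and that it would be the shorter of the two at the transition state.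

Now we leave the structures and turn to the calculation. The setting, unless another is named: electronic energy, ωB97M-V/def2-TZVP//B3LYP-D3(BJ)/def2-SVP, the gas phase, with a barrier measured from the minimum at the reactant end of the path. We begin with the two ends of the path, and the whole step comes with a 48.8 kcal/mol reaction energy at ωB97M-V/def2-TZVP//B3LYP-D3(BJ)/def2-SVP in the gas phase, in electronic energy, between the minima at the two ends of the path. Between those ends the calculation locates one saddle point, and it has a single imaginary frequency of 200i cm-1. The climb from the ring to that saddle point comes out as a 60.2 kcal/mol barrier at ωB97M-V/def2-TZVP//B3LYP-D3(BJ)/def2-SVP in the gas phase, in electronic energy, above the minimum at the reactant end of the path. The blind forecast of 39.0 kcal/mol for the barrier in electronic energy above the minimum at the reactant end of the path at ωB97M-V/def2-TZVP//B3LYP-D3(BJ)/def2-SVP in the gas phase came out 21.2 kcal/mol too low.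

Let us look at the geometry next, one breaking bond at a time. The path takes us from a C8-O9 distance of 1.36 Å at the reactant end of the path to a C8-O9 distance of 2.49 Å at the transition state. The forecast of 2.10 Å for C8-O9 came out 0.39 Å too short. The other breaking bond goes from an N6-C3 distance of 1.37 Å at the reactant end of the path to an N6-C3 distance of 1.66 Å at the transition state. The forecast of 1.95 Å for N6-C3 came out 0.29 Å too long.

We move from distances to the electrons. Bond orders are Wiberg bond orders in the IAO basis and charges are IAO charges, at B3LYP-D3(BJ)/def2-SVP. The three bonds that remain in the fragments show a bond order of 2.22 for C8-N5 at the transition state, a bond order of 1.58 for C3-O9 and a bond order of 1.25 for N5-N6. On the oxygen that leaves the ring we read a charge of -0.31 e on O9 at the reactant end of the path, and then a charge of -0.54 e on O9 at the transition state. We set the two breaking bonds side by side: the bond order of C8-O9 at the transition state, 0.10, is smaller than that of N6-C3, 0.62. The motion over the saddle point divides between them: C8-O9 makes up 75% of the stretching of the two breaking bonds in the imaginary mode, and N6-C3 makes up 25% of the stretching of the two breaking bonds in the imaginary mode. How far have they come? C8-O9 stands at 90% of its change in bond order at the transition state, and N6-C3 stands at 47% of its change in bond order. The two breaking bonds have made 68% of their change in bond order on average. The blind forecast that the transition state would be late holds: the transition state is late.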